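`C[O:9][CH:8](C)[N:5](C)[C:1]#N`

On C8 of the reactant, `C[O:9][CH:8](C)[N:5](C)[C:1]#N`, sit a methoxy group bound through O9, a methyl group, one hydrogen and the nitrogen N5. N5 carries a methyl group and a cyano group bound through C1. The step as drawn is `C[O:9][CH:8](C)[N:5](C)[C:1]#N>>C/[N:5]=[CH:8]\C.C[O:9][C:1]#N`. Steps of two public data sets, computed anew, with the same pattern of forming, breaking and order-changing bonds between the same elements make up its class.

What kind of molecule is the reactant? It is a neutral open chain, with no ring and no formal charge as drawn. Its carbon C8 holds both oxygen and nitrogen, and the cyano group on N5 makes it a cyanamide. One molecule enters, and two leave.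

Which bonds change between the labelled atoms? Two bonds break, N5-C1 and C8-O9, and one new bond forms, O9-C1. The bond C8-N5 rises to a double bond. The cyano group passes from N5 to O9, and O9 parts from C8.

Which atoms take part at the saddle point? C1, N5, C8 and O9 are the reacting atoms, and there they form a ring of four atoms.

What stays untouched? The triple bond between C1 and its nitrogen is drawn in reactant and product alike. The three methyl groups keep their places on O9, N5 and C8, and the hydrogen stays on C8.

What is new in the products? The imine `C/[CH:8]=[N:5]\C` has the double bond C8-N5: C8 now bears that double bond, its methyl group and its hydrogen, and N5 bears the double bond and its methyl group. The methyl cyanate `C[O:9][C:1]#N` has the new bond O9-C1: O9 bears its methyl group and C1, and C1 bears O9 and the cyano nitrogen.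

On geometries from B3LYP-D3(BJ)/def2-SVP throughout: electronic energies in the gas phase, with barriers from the minimum at the reactant end of the path.

Between B3LYP/def2-SVP and B3LYP-D3(BJ)/def2-SVP this step's barrier moves by +0.2 kcal/mol: from 66.9 kcal/mol to 67.1 kcal/mol.

Over 143 steps of the class, computed alike, that change has a median of -0.3 kcal/mol; its middle eight tenths run from -1.0 kcal/mol to +0.3 kcal/mol: this step lies inside that span.

The class's median move, -0.3 kcal/mol, is small: what counts on a next step of this class computed alike is the allowance: the barrier at B3LYP/def2-SVP with the median added came within 0.7 kcal/mol of the barrier at B3LYP-D3(BJ)/def2-SVP in eight of ten or more of these steps.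

For this step the sum is 66.6 kcal/mol and the barrier at B3LYP-D3(BJ)/def2-SVP 67.1 kcal/mol: 0.5 kcal/mol apart, within the allowance; with nothing added the two barriers lie 0.2 kcal/mol apart; this step is one of the 143 steps counted.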